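`[Rh+2:4]<-1<-2<-3<-4(<-[cH]5[cH-]4[cH]3[cH]2[cH]51)(<-[n:3]1c2[C@@H](C#N)CCCc2ccc1-c1cccc[cH:6]1)[O:5]C(=[O:2])C`

The organic partner is a pyridine ring fused to a saturated six-membered ring bearing a nitrile, with a phenyl ring on the carbon next to N3, and it sits on rhodium through N3. A full answer first reads the step from its drawing: `[Rh+2:4]<-1<-2<-3<-4(<-[cH]5[cH-]4[cH]3[cH]2[cH]51)(<-[n:3]1c2[C@@H](C#N)CCCc2ccc1-c1cccc[cH:6]1)[O:5]C(=[O:2])C>>[Rh+2:4]<-1<-2<-3<-4<-5(<-[O:5]=C(C)[OH:2])(<-[cH]6[cH]4[cH]3[cH-]2[cH]61)[c:6]1ccccc1-c1ccc2CCC[C@@H](c2[n:3]51)C#N`

Arrows in the drawing mark atoms through which ligands lend electrons to the metal, and neighbouring carbons with arrows are held side-on as one unit. The step is a metalation of an aromatic carbon by rhodium, with the proton passed to a bound carboxylate. By the drawing, Rh4-C6 and H6-O2 form, and C6-H6 breaks. The neural network potential OrbMol v2 produced both energies and geometries. H6 sits on C6 of the phenyl ring, and O2 belongs to the acetate. At the start Rh4 holds cyclopentadienyl and acetate. Though it is not drawn, at the start C6 is in contact with Rh4. The system holds one positive charge overall, and the counterion was left out. The start is the form with one carboxylate arm free, and the cost of reaching it from the chelate is not counted.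

The forecaster was given the kind of step, the drawing and a short note on the start, and no number. It reasoned that, with C6 already touching the metal, much of the reorganisation had been paid for, leaving mainly a short proton shuttle through a six-membered arrangement and a modest barrier. It judged that the bare cyclopentadienyl ring left the metal electrophilic enough to help acidify H6, with the acetate oxygen serving as a competent internal base. It took the nitrile-bearing stereocentre beside N3 to add some crowding and mild electron withdrawal, a small cost that was not going to dominate. For the end it weighed a strong metal-aryl bond and a chelate, with acetic acid kept on the metal through O5, and it looked for mild exothermicity. It pictured the saddle as fairly late in metal-carbon contraction, with C6-H6 clearly stretched and the proton roughly midway to O2.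

The answer now sets this forecast beside the calculation. OrbMol v2 approximates ωB97M-V/def2-TZVPD, and a small network trained at that level on like steps corrected its electronic energies. The electronic energies contain no zero-point energy, and a hydrogen moves in this step. Gas-phase electronic energy is meant, measured from the first minimum. The path passes through a saddle point 6.3 kcal/mol above the start. One initial conformer lies behind the barrier. For the barrier the forecast stood at 9.0 kcal/mol, 2.7 kcal/mol too high. The end lies 9.7 kcal/mol below the start. The guess of -4.0 kcal/mol for the end minus the start was 5.7 kcal/mol too high.

The geometry completes the answer. Rh4-C6 is 2.19 Å at the top, against 2.51 Å at the outset and 2.03 Å at the finish. For Rh4-C6 at the saddle point the guess was 2.17 Å, 0.02 Å too short. At the outset C6-H6 is 1.09 Å, at the top 1.29 Å. On C6-H6 at the saddle point the forecaster gave 1.35 Å, which is 0.06 Å too long. At the top H6-O2 is 1.37 Å, at the finish 0.98 Å. The angle C6-H6-O2 is 167° at the top. At the top Rh4-O5 comes to 2.08 Å; it is 2.03 Å at the outset and 2.15 Å at the finish. Rh4-N3 is 2.13 Å at the top, against 2.12 Å at the outset and 2.12 Å at the finish. At the top the angle O5-Rh4-C6 comes to 101°. At the finish Rh4, N3 and C6 belong to a five-membered ring, and acetic acid stays on the metal through O5. The angle N3-Rh4-C6 is 78° at the top and 79° at the finish. The other steps of the cycle were not computed.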